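`c1ccc(O[C:2](/[CH:5]=[CH:6]\[CH:4]=[CH2:3])=[CH2:8])cc1>>c1ccc(O[C:2]2=[CH:5][CH:6]=[CH:4][CH2:3][CH2:8]2)cc1`

`C[Si](C)(C)C[C:2](/[CH:5]=[CH:6]\[CH:4]=[CH2:3])=[CH2:8]>>C[Si](C)(C)C[C:2]1=[CH:5][CH:6]=[CH:4][CH2:3][CH2:8]1`

Each of the two reactions drawn here, read from left to right, is a 6 pi electrocyclic ring closure.

Common to the phenoxy member and the (trimethylsilyl)methyl member is an open chain of six carbon atoms, running C8, C2, C5, C6, C4, C3, with three conjugated double bonds at C2-C8, C6-C5 and C3-C4. Each reactant is thus an acyclic triene, and its two chain ends, C3 and C8, are unsubstituted methylene carbons. In both reactions one new single bond appears between these ends: C3-C8 forms and closes the ring, and no bond breaks outright. C3-C4, C6-C5 and C2-C8 each drop to a single bond, while C4-C6 and C5-C2 each rise to a double bond. The two members differ at C2 alone. In the phenoxy member, C2 carries an oxygen atom bearing a phenyl ring; in the (trimethylsilyl)methyl member, it carries a methylene carbon bearing a silicon atom with three methyl groups. This position stands next to C8, one end of the new bond. Both products are cyclohexadienes, with a six-membered ring of C2, C5, C6, C4, C3 and C8, saturated at C3 and C8, and the group on C2.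

The two barriers have the same kind of zero: the reactant at its lowest located minimum; no lower barrier is named where the two lie within 1.0 kcal/mol; the energies at both levels rest on the geometries optimised at B3LYP-D3(BJ)/def2-SVP; the numbers compared are electronic energies in the gas phase.

At M06-2X/def2-TZVP the barrier is 29.5 kcal/mol for the phenoxy member and 27.0 kcal/mol for the (trimethylsilyl)methyl member; between the two lies a gap of 2.5 kcal/mol, the (trimethylsilyl)methyl member being the lower.

The phenoxy member's barrier stands at 29.3 kcal/mol and the (trimethylsilyl)methyl member's at 27.0 kcal/mol at ωB97M-V/def2-TZVP; the gap is 2.3 kcal/mol, and the lower barrier is the (trimethylsilyl)methyl member's.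

With the change of level the phenoxy member's barrier moves by -0.2 kcal/mol and the (trimethylsilyl)methyl member's by 0.0 kcal/mol; the (trimethylsilyl)methyl member's barrier less the phenoxy member's makes a gap of -2.5 kcal/mol before the change and of -2.3 kcal/mol after, a move of 0.2 kcal/mol.

Among 108 counted pairs that 88 reactions of the class form, 0.2 kcal/mol is the median size of a barrier's move and 0.3 kcal/mol that of a gap's; eight of ten gaps move by 0.4 kcal/mol or less; the order that is called at M06-2X/def2-TZVP, in 64 pairs, stands at ωB97M-V/def2-TZVP in 50, is turned round in none and is too close to call in 14; the count takes in this pair too.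

Should a further pair of this class come up, the gap at ωB97M-V/def2-TZVP is usually found within 0.4 kcal/mol of the gap at M06-2X/def2-TZVP; a single barrier moves no further here than a gap: 0.2 kcal/mol in the median against 0.3 kcal/mol; what is counted is what the change of level does to a pair's gap, not the error of either level.

With 0.2 kcal/mol, the move of this pair's gap lies within the allowance of 0.4 kcal/mol; the (trimethylsilyl)methyl member has the lower barrier at M06-2X/def2-TZVP and at ωB97M-V/def2-TZVP alike: the order holds.

How often such an estimate holds was counted on some computed cases of the class; for further cases it may hold less often.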